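What sits at the atoms that react in `CC(C)(C)/[N:1]=[CH:7]/[CH:5]=[N+:2]=[N-:8]>>CC(C)(C)[n:1]1[cH:7][cH:5][n:2][n:8]1`? On the left, N1 is the imine nitrogen and carries a tert-butyl group. N8 is the terminal nitrogen of the diazo group and bears the formal negative charge, while N2 bears the formal positive charge. C7 and C5 carry one hydrogen each.

The step drawn here, read from left to right, is a ring closure of an alpha-diazoimine to a 1,2,3-triazole.

What is each molecule? The left side is a single open-chain molecule: the imine carbon C7 is joined to C5, the carbon of the diazo group, and the five atoms from N1 to N8 form an unclosed chain. The right side is a single molecule with a five-membered ring of N1, C7, C5, N2 and N8, and it has no formal charges.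

Which bonds are new, and which are gone? N1-N8 forms and closes the ring. It is the one new bond, and no bond breaks.

What becomes of the bonds along the chain? In a drawing of the ring with localised bonds, N1-C7 and C5-N2 drop to single bonds and C7-C5 rises to a double bond.

Everything here is at B3LYP-D3(BJ)/def2-SVP in the gas phase, the geometries and harmonic frequencies too; in this class one molecule becomes another; the two reaction energies told here are taken between the reactant and the product, each at its lowest located minimum, as the product side's energy less the reactant side's.

The electronic reaction energy of this step, -24.1 kcal/mol, becomes -21.5 kcal/mol with zero-point energy: the correction amounts to +2.6 kcal/mol.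

Zero-point energy is what vibrations hold even at absolute zero; as many molecules leave as entered, and what changes is how stiff the vibrations are.

Over 14,077 computed steps of every class in which one molecule becomes another (up to 26 non-hydrogen atoms), 0.0 kcal/mol is the median correction, and from -0.9 kcal/mol to +1.8 kcal/mol lie four in five; where no class is known, nothing is added to the electronic reaction energy; keep a margin of 1.8 kcal/mol.

Within the class, over 92 counted steps, the correction has its median at +2.1 kcal/mol; +1.8 kcal/mol to +2.5 kcal/mol holds four of five; this step lies over that range.

For a further step of the class: add 2.1 kcal/mol to its electronic reaction energy to obtain the one with zero-point energy; margin 0.4 kcal/mol (how far that range reaches from its median); such a margin covers the correction alone and says nothing of how accurate either reaction energy is.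

Worked on this step, the rule by the count of molecules keeps -24.1 kcal/mol; computed: -21.5 kcal/mol; 2.6 kcal/mol apart, outside the count's margin of 1.8 kcal/mol.

The class's rule yields -24.1 kcal/mol plus 2.1 kcal/mol, that is -22.0 kcal/mol, and leaves 0.5 kcal/mol to the computed -21.5 kcal/mol: outside the class's margin of 0.4 kcal/mol; here the class's rule comes nearer.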